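Bonds to make and break, read off `Fc1c(F)c(F)c([C:11]2=[CH:10][CH2:4][CH:3]=[CH:8][CH2:5]2)c(F)c1F>>Fc1c(F)c(F)c(-[c:11]2[cH:10][cH:4][cH:3][cH:8][cH:5]2)c(F)c1F.[H][H]`: H4-H5 has to form, while H4-C4 and C5-H5 have to break. As drawn, from left to right, this step is a loss of dihydrogen from a cyclohexa-1,4-diene to an arene. The reactant `Fc1c(F)c(F)c([C:11]2=[CH:10][CH2:4][CH:3]=[CH:8][CH2:5]2)c(F)c1F` is a six-membered carbon ring joined through C11 to a pentafluorophenyl ring, whose five free positions all carry fluorine. Going round the six-membered ring from C11, the atoms run C10, C4, C3, C8, C5 and back to C11. Two double bonds stand in it as drawn, C10-C11 and C8-C3, with a saturated carbon on either side between them: C4 links C10 and C3, and C5 links C8 and C11. Those two saturated carbons are the reacting atoms, para to each other in the ring. Each carries two hydrogens, and the pair that leaves is H4 from C4 and H5 from C5. The neighbours differ: C4 has C10 and C3, each with one hydrogen, while C5 has C8, with one hydrogen, and C11, which bears the pentafluorophenyl ring. H4 and H5 end up as one molecule of dihydrogen, `[H][H]`. The product `Fc1c(F)c(F)c(-[c:11]2[cH:10][cH:4][cH:3][cH:8][cH:5]2)c(F)c1F` has a benzene ring where the diene ring stood, and C4 and C5 now bear one hydrogen each. Within that new ring, C4-C10, C4-C3, C11-C5 and C5-C8 gain double-bond character. Barriers from the reactant at its lowest located minimum, in electronic energy, in the gas phase, on geometries optimised at B3LYP-D3(BJ)/def2-SVP. The barrier of this step: 45.9 kcal/mol at B3LYP-D3(BJ)/def2-SVP; 46.5 kcal/mol at B3LYP-D3(BJ)/def2-TZVP; the move, +0.6 kcal/mol. Eight of ten of the 100 steps of its class computed alike show a move between +0.2 kcal/mol and +0.6 kcal/mol, with a median of +0.4 kcal/mol: this step lies at the upper edge of that span. Take the barrier at B3LYP-D3(BJ)/def2-SVP of a next step computed alike and add the median of its class; the barrier at B3LYP-D3(BJ)/def2-TZVP should lie within 0.2 kcal/mol of that: the sum lay that near in eight of ten or more of the steps counted. With nothing added this step's barriers at B3LYP-D3(BJ)/def2-SVP and at B3LYP-D3(BJ)/def2-TZVP lie 0.6 kcal/mol apart; with the median added the sum reads 46.3 kcal/mol and misses by 0.2 kcal/mol: within the allowance. This step is itself among the 100 steps counted.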